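`COc1ccc(/[CH:4]=[CH:5]\[CH2:8][N:1]=[N+:2]=[N-:7])cc1>>COc1ccc([C@@H:4]([CH:5]=[CH2:8])[N:7]=[N+:2]=[N-:1])cc1`

`CC(C)(C)/[CH:4]=[CH:5]\[CH2:8][N:1]=[N+:2]=[N-:7]>>CC(C)(C)[C@H:4]([CH:5]=[CH2:8])[N:7]=[N+:2]=[N-:1]`

One class holds both reactions shown: taken from left to right as drawn, either one is a [3,3]-sigmatropic shift of an allylic azide (Winstein rearrangement).

The 4-methoxyphenyl member and the tert-butyl member share one reacting unit: the carbon chain C4, C5, C8 and the azide nitrogens N1, N2, N7. On the left-hand side of each reaction, the azide stands on the methylene carbon C8 through N1, with N7 as its free end, and C5 links C8 to the alkene carbon C4. On the right-hand side, the azide stands on C4 through N7, with N1 as its free end, and C8 is the methylene end of a vinyl group. The right-hand side has the new bond N7-C4, and C8-C5 rises to a double bond. N1-C8 is lost, and C5-C4 drops to a single bond. The one group that differs is the substituent on C4: 4-methoxyphenyl, bonded through a ring carbon, with the methoxy group further off at the opposite ring position, or tert-butyl, bonded through its quaternary carbon, with the three methyl groups further off. On both sides this group sits directly on an atom whose bonds change. On the left-hand side that atom is an alkene carbon; on the right-hand side it is a stereocentre that also bears the azide, C5 and a hydrogen.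

For both members the reaction energy is taken between the reactant and the product, each at its lowest located minimum, right-hand side less left-hand side; the four numbers rest on the structures optimised at B3LYP-D3(BJ)/def2-SVP; the reaction energies compared are electronic ones, for the gas phase; lower means more negative or less positive, and a lower member is named only where the two differ by more than 1.0 kcal/mol.

At B3LYP/def2-SVP the 4-methoxyphenyl member shows a reaction energy of 3.5 kcal/mol, the tert-butyl member one of -2.6 kcal/mol, so that the tert-butyl member lies 6.1 kcal/mol lower.

At B3LYP-D3(BJ)/def2-SVP, 2.9 kcal/mol is computed as the reaction energy of the 4-methoxyphenyl member, -3.2 kcal/mol as that of the tert-butyl member, so that the tert-butyl member lies 6.1 kcal/mol lower.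

The difference, the tert-butyl member's reaction energy less the 4-methoxyphenyl member's, is what a formal exchange would cost or give: the tert-butyl member's reaction forwards together with the 4-methoxyphenyl member's backwards.

The 4-methoxyphenyl member's reaction energy shifts by -0.6 kcal/mol between B3LYP/def2-SVP and B3LYP-D3(BJ)/def2-SVP; the tert-butyl member's shifts by -0.6 kcal/mol; the difference is -6.1 kcal/mol both times: unchanged to the tenth.

For 106 pairs from 82 reactions of the class, a reaction energy shifts by 0.6 kcal/mol in the median, a difference by 0.4 kcal/mol (sizes only); eight in ten differences change by 0.9 kcal/mol at most; of 81 pairs with a lower member at B3LYP/def2-SVP, that member is still the lower at B3LYP-D3(BJ)/def2-SVP in 77, the other one in 1, and the call is too close in 3; this pair was itself counted.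

Looking ahead to the next pair of this class, take the difference at B3LYP-D3(BJ)/def2-SVP to be its value at B3LYP/def2-SVP: within 0.9 kcal/mol of that value eight times out of ten; the lower member stays the lower in 77 of 81 pairs that can be ranked; for a single reaction energy the median shift is 0.6 kcal/mol, above the difference's 0.4 kcal/mol yet under two times that; the accuracy of either level is not what these counts test.

The rule holds exactly here: the difference is the same to the tenth at both settings; the tert-butyl member stays the lower member, at B3LYP/def2-SVP and at B3LYP-D3(BJ)/def2-SVP.

How often such an estimate holds was counted on some computed cases of the class; for further cases it may hold less often.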